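`CC(C)C/[N:3]=[CH:1]/[N-:4][N+:6]#[C:9]C`

Reading the drawing, the groups at the reacting atoms: N3 carries an isobutyl group, C9 carries a methyl group, and C1, the carbon between N3 and N4, carries one hydrogen. The reaction as drawn: `CC(C)C/[N:3]=[CH:1]/[N-:4][N+:6]#[C:9]C>>CC(C)C[n:3]1[c:9](C)[n:6][n:4][cH:1]1`. As drawn, from left to right, this step is a ring closure of an N-imidoyl nitrile imine to a 4H-1,2,4-triazole. The starting molecule is an open chain: N3 double-bonded to C1, C1 single-bonded to N4, N4 bonded to N6, N6 triple-bonded to C9. Formal charges: minus on N4, plus on N6. The one bond that has to form is C9-N3, joining the carbon with the methyl group to the nitrogen with the isobutyl group. Bookkeeping in the drawing: C9-N6 goes from triple to double, C1-N3 drops to a single bond, N4-C1 rises to a double bond. New in the product is a neutral five-membered ring of three nitrogens and two carbons. N3 now bears C9 as well as C1 and its isobutyl group, and the formal charges on N4 and N6 are gone. Barriers from the reactant at its lowest located minimum, in electronic energy, in the gas phase, on geometries optimised at B3LYP-D3(BJ)/def2-SVP. 6.0 kcal/mol at B3LYP-D3(BJ)/def2-SVP, 4.3 kcal/mol at ωB97M-V/def2-TZVP: this step's barrier moves by -1.7 kcal/mol between the two. The median move among 65 steps of its class computed alike is -1.1 kcal/mol; the middle eight tenths reach from -1.8 kcal/mol to -0.8 kcal/mol: this step lies inside that span. Take the barrier at B3LYP-D3(BJ)/def2-SVP of a next step computed alike and add the median of its class; the barrier at ωB97M-V/def2-TZVP should lie within 0.7 kcal/mol of that: in eight of ten cases or more a counted step stayed within the allowance. This step's own barriers, 6.0 kcal/mol at B3LYP-D3(BJ)/def2-SVP and 4.3 kcal/mol at ωB97M-V/def2-TZVP, differ by 1.7 kcal/mol; counting the median in, the sum is 4.9 kcal/mol, the distance 0.6 kcal/mol: within the allowance. None of the 65 steps counted is this step.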